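Student: When somebody quotes "the barrier" of this cycloaddition, which number is meant?

Tutor: Look at the structures before any number. In `O=[N+]([O-])c1ccc([N:5]=[N+:7]=[N-:9])cc1` the nitrogen N5 carries a phenyl ring with a nitro group opposite to it, N7 sits in the middle of the azide, and N9 is its free end. In `C1[CH:6]=[CH:3]1` the carbons C6 and C3 share the double bond of a three-membered ring and are both joined to the one methylene carbon. N5-C6 forms and N9-C3 forms, so a new five-membered ring is fused onto the three-membered one in `O=[N+]([O-])c1ccc(N2N=N[C@H]3C[C@H]32)cc1`.

A forecaster who saw only the structures reasoned that the small ring should make the double bond unusually reactive. It reasoned that the nitro group would pull electron density out of the azide and lower its empty orbital, and that this orbital would pair well with the alkene. The forecaster expected an early transition state that would ask little bending of the azide. For the reaction energy, the forecaster argued that trading pi bonds for two sigma bonds should release much energy, and that the relief in the small ring would add to it.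

Now a convention is needed: barriers are counted from the separated molecules; unless something else is named they are given in electronic energy, in the gas phase, at ωB97M-V/def2-TZVP//B3LYP-D3(BJ)/def2-SVP. For this saddle point the calculation finds a barrier of 13.7 kcal/mol in electronic energy above the separated molecules at ωB97M-V/def2-TZVP//B3LYP-D3(BJ)/def2-SVP in the gas phase. On that height, the blind forecast of 9.0 kcal/mol for the barrier in electronic energy above the separated molecules at ωB97M-V/def2-TZVP//B3LYP-D3(BJ)/def2-SVP in the gas phase lies 4.7 kcal/mol under the calculated value. The blind forecast of -58.0 kcal/mol for the reaction energy in electronic energy between the separate, relaxed molecules of the two sides at ωB97M-V/def2-TZVP//B3LYP-D3(BJ)/def2-SVP in the gas phase lies 0.3 kcal/mol under the calculated value and counts as a hit.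

Next, the kind of energy. Zero-point energy is the vibrational energy that a molecule keeps even in its lowest state. With it included, going from electronic energy to electronic energy with zero-point energy at B3LYP-D3(BJ)/def2-SVP in the gas phase moves the barrier, counted from the separated molecules, by 0.9 kcal/mol, which counts as about the same. For the enthalpy, going from electronic energy to enthalpy at B3LYP-D3(BJ)/def2-SVP in the gas phase moves the barrier, counted from the separated molecules, by 0.4 kcal/mol, which counts as about the same. For the free energy, going from electronic energy to free energy (harmonic, 1 atm) at B3LYP-D3(BJ)/def2-SVP in the gas phase raises the barrier, counted from the separated molecules, by 11.8 kcal/mol. With the low modes treated apart and the standard state changed, the same saddle point has a barrier of 24.6 kcal/mol in free energy (low modes after Grimme, 1 M) above the separated molecules at ωB97M-V/def2-TZVP//B3LYP-D3(BJ)/def2-SVP in the gas phase.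

Then the level of theory: with the saddle point and the minima on both sides kept as optimised at B3LYP-D3(BJ)/def2-SVP, the barrier in electronic energy above the separated molecules in the gas phase comes to 8.1 kcal/mol at B3LYP-D3(BJ)/def2-SVP, 10.8 kcal/mol at B3LYP-D3(BJ)/def2-TZVP, 16.0 kcal/mol at M06-2X/def2-TZVP, 13.0 kcal/mol at ωB97X-D/6-311+G(d,p) and 13.7 kcal/mol at ωB97M-V/def2-TZVP. As to the medium, going from the gas phase to the SMD (solvation model based on density) continuum model of acetonitrile at B3LYP-D3(BJ)/def2-SVP, in electronic energy, moves the barrier, counted from the separated molecules, by 0.0 kcal/mol, which counts as about the same, and going from the gas phase to the SMD (solvation model based on density) continuum model of toluene at B3LYP-D3(BJ)/def2-SVP, in electronic energy, moves the barrier, counted from the separated molecules, by 0.2 kcal/mol, which counts as about the same.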